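The forecaster could see the structures, the bonds that change, the level and the medium, and it could see no number of the calculation. The step as drawn is `CC(C)c1ccc[c:8]([N+:1]#[C-:6])c1>>CC(C)c1ccc[c:8]([C:6]#[N:1])c1`. In the reactant the aromatic carbon C8 carries N1 of the isocyano group, and C6 is the terminal atom of that group. In the product C8 carries C6, and N1 is the terminal atom. The bond C8-C6 forms and the bond C8-N1 breaks in the same step. The isopropyl group stands meta to C8. As drawn, from left to right, this step is a rearrangement of an isocyanide to a nitrile.

The forecaster reasoned that the meta isopropyl group should barely perturb the carbon that moves. It reasoned that a plain aryl isocyanide would then be a fair guide to the barrier. The forecaster thought that an aryl group should move somewhat more easily than a methyl group because the ring's pi system could stabilise the bridged transition state. It expected a barrier a little below that of a methyl group. The forecaster pictured C8 bridging N1 and C6 above the midpoint of their carbon-nitrogen bond. That bond was expected to stay short throughout. The forecaster expected C8-N1 to be clearly stretched at the transition state. It expected C8-C6 to be the longer of the two partial bonds at that point, because carbon-carbon distances should be intrinsically longer than carbon-nitrogen ones and because the new bond should not yet be far along. The forecaster reasoned that both partial bonds would be stretched by comparable fractions. It judged the transition state central, since the bridged geometry would be intermediate between the two linear structures.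

How high is the climb? Unless something else is named, an energy here is an electronic energy at ωB97M-V/def2-TZVP on geometries from B3LYP-D3(BJ)/def2-SVP in the gas phase, and a barrier is counted from the minimum at the reactant end of the path. The calculation gives a barrier in electronic energy above the minimum at the reactant end of the path at ωB97M-V/def2-TZVP//B3LYP-D3(BJ)/def2-SVP in the gas phase that comes to 37.1 kcal/mol. The blind forecast of 38.0 kcal/mol for the barrier in electronic energy above the minimum at the reactant end of the path at ωB97M-V/def2-TZVP//B3LYP-D3(BJ)/def2-SVP in the gas phase came out 0.9 kcal/mol too high, which counts as a hit. The step as drawn has a -19.7 kcal/mol reaction energy in electronic energy between the minima at the two ends of the path at ωB97M-V/def2-TZVP//B3LYP-D3(BJ)/def2-SVP in the gas phase. The path runs in one stage.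

The next question is how far the two bonds stretch. The optimised structures show a C8-N1 distance of 1.38 Å at the reactant end of the path and a C8-N1 distance of 1.79 Å at the transition state. The forecast of 1.75 Å for C8-N1 came out 0.04 Å too short, which counts as a hit. For the new bond the calculation finds a C8-C6 distance of 1.44 Å at the product end of the path and a C8-C6 distance of 1.64 Å at the transition state. The forecast of 1.85 Å for C8-C6 came out 0.21 Å too long.

What remains is the electronic look of the saddle region. Charges are IAO charges and bond orders are Wiberg bond orders in the IAO basis, at B3LYP-D3(BJ)/def2-SVP. The nitrogen appears with N1 with a charge of -0.10 e at the reactant end of the path and N1 with a charge of -0.18 e at the transition state. Its neighbour in the isocyano group appears with C6 with a charge of -0.08 e at the reactant end of the path and C6 with a charge of -0.07 e at the transition state. The ring atom appears with C8 with a charge of 0.09 e at the reactant end of the path and C8 with a charge of 0.10 e at the transition state. The two partial bonds carry a bond order of 0.68 for C8-C6 and a bond order of 0.44 for C8-N1. C8-C6 stands at 62% of its change in bond order, and C8-N1 stands at 60% of its change in bond order. On average the two forming and breaking bonds stand at 61% of their change in bond order, with a synchronicity of 0.98 at the transition state. The blind forecast that the transition state would be central does not hold: the transition state is late.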